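`N#CC/[CH:2]=[CH:9]/[CH2:1][O:6][CH:5]=[CH2:8]>>N#CC[C@@H:2]([CH2:8][CH:5]=[O:6])[CH:9]=[CH2:1]`

`c1cc(/[CH:2]=[CH:9]/[CH2:1][O:6][CH:5]=[CH2:8])ccn1>>c1cc([C@@H:2]([CH2:8][CH:5]=[O:6])[CH:9]=[CH2:1])ccn1`

One class holds both reactions shown: taken from left to right as drawn, either one is a Claisen-type [3,3]-sigmatropic rearrangement of an allyl vinyl or allyl aryl ether, sulfide or amine.

One swap separates the two drawings: C2 carries a cyanomethyl group in the cyanomethyl member and a 4-pyridyl ring in the 4-pyridyl member. Left-hand side, in both members: an ether in which O6 links a vinyl unit, made of C5 and C8, to an allyl unit, made of C1, C9 and C2, with the alkene between C9 and C2. Right-hand side, in both members: an aldehyde with C5 as its carbonyl carbon and O6 as its oxygen, plus a terminal alkene made of C9 and C1. C8-C2 is the new bond, and O6-C1 breaks. C5-O6 rises to a double bond, as does C1-C9. C8-C5 drops to a single bond, and so does C9-C2. The swapped group stands directly on C2 on both sides, on an atom whose bonds change. On the left, C2 is an alkene carbon. On the right, C2 is a stereocentre, bonded to the group, C8, C9 and a hydrogen. In the cyanomethyl member, the cyano group stands on the methylene carbon attached to C2. In the 4-pyridyl member, the ring nitrogen stands across the ring from the carbon attached to C2.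

A reaction energy is, for both members, the difference between the reactant and the product, each at its lowest located minimum, left-hand side subtracted from right-hand side; two reaction energies within 1.0 kcal/mol of each other are too close to call; otherwise the more negative one is named as the lower; structures are not part of the comparison: reactants and products are those optimised at B3LYP-D3(BJ)/def2-SVP for both levels; the four reaction energies are electronic energies, computed for the gas phase.

The reaction energies at B3LYP-D3(BJ)/def2-SVP are -17.5 kcal/mol (the cyanomethyl member) and -12.0 kcal/mol (the 4-pyridyl member); the two differ by 5.5 kcal/mol, with the cyanomethyl member the lower.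

The cyanomethyl member has a reaction energy of -18.1 kcal/mol at ωB97M-V/def2-TZVP, the 4-pyridyl member one of -14.2 kcal/mol; the difference comes to 3.9 kcal/mol, and the lower value belongs to the cyanomethyl member.

Subtracting the cyanomethyl member's reaction energy from the 4-pyridyl member's gives the energy of a formal exchange: the 4-pyridyl member's reaction forwards, the cyanomethyl member's backwards.

The cyanomethyl member's reaction energy shifts by -0.6 kcal/mol between B3LYP-D3(BJ)/def2-SVP and ωB97M-V/def2-TZVP; the 4-pyridyl member's shifts by -2.2 kcal/mol; the difference was +5.5 kcal/mol and becomes +3.9 kcal/mol: a change of 1.6 kcal/mol.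

The count for this class covers 1,459 pairs built from 1,490 reactions: a reaction energy shifts by 1.1 kcal/mol in the median, a difference by 0.7 kcal/mol (sizes only); eight in ten differences change by 1.5 kcal/mol at most; 1,071 pairs can be ranked at B3LYP-D3(BJ)/def2-SVP, and at ωB97M-V/def2-TZVP the ranking is unchanged in 929, reversed in 1 and lost, as too close, in 141; that count includes this pair.

Given a further pair from this class, the difference at ωB97M-V/def2-TZVP can be put equal to the one at B3LYP-D3(BJ)/def2-SVP, a rule that is off by 1.5 kcal/mol or less eight times out of ten; in 929 of the 1,071 ranked pairs the lower member stays the same; one reaction energy alone shifts by 1.1 kcal/mol in the median, more than the 0.7 kcal/mol of a difference but short of double; what is measured is the change of level, not the error of either level.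

Carried over unchanged, this pair's difference would be off by 1.6 kcal/mol, outside the 1.5 kcal/mol allowed; and the cyanomethyl member keeps the lower reaction energy from B3LYP-D3(BJ)/def2-SVP to ωB97M-V/def2-TZVP.

How often such an estimate holds was counted on some computed cases of the class; for further cases it may hold less often.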